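Look at what sits on the reacting atoms in `CNC(=O)[c:9]1[n:11][n:6][cH:5][n:2][n:8]1.NC(=O)[CH:3]=[CH2:4]>>CNC(=O)[C@@:9]12[N:11]=[N:6][C@@H:5]([N:2]=[N:8]1)[CH2:4][C@H:3]2C(N)=O`: C9 carries a methylamide group, C5 only a hydrogen, C3 a plain amide group, and C4 is the bare methylene end of the alkene. N8 and N11 flank C9, while N2 and N6 flank C5. The ring of `CNC(=O)c1nncnn1` has six atoms, four of them nitrogen.

As drawn, from left to right, this step is a Diels-Alder reaction of an azine with an alkene or allene.

Two bonds form, C9-C3 and C5-C4, and a bridge of two carbons then spans the ring across C9 and C5. As drawn, C3-C4 drops to a single bond, while N8-N2 and N11-N6 rise to double bonds.

The forecaster mistook C4 for the nucleophilic end of the alkene, though the amide group makes it the electrophilic end, and reasoned that it would attack the electrophilic ring carbon that bears hydrogen, C4 onto C5. It expected C9-C3 to be delayed, because that bond would join two carbons that each bear an amide group. So C5-C4 should change before C9-C3. The forecaster pictured a single transition state with no intermediate, so the bonds should change in one stage. It argued that forming the adduct should release a lot of energy, and that such a step should have an early transition state on the reactant side. The forecaster guessed a figure for the barrier above the complex as well.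

Now to the calculation: unless something else is named, an energy here is an electronic energy at B3LYP-D3(BJ)/def2-SVP in the gas phase and a barrier is counted from the complex of the two partners. The bond orders are of Wiberg's kind, in the IAO basis. The bonds to watch are C9-C3 and C5-C4: 3% into the stretch of the path in which the bonds change, the electronic energy at B3LYP-D3(BJ)/def2-SVP in the gas phase stands at 4.2 kcal/mol above the complex of the two partners; C9-C3 is 2.70 Å long (bond order 0.05), C5-C4 is 2.63 Å long (0.06).

Where does the transition state lie? The transition state is reached at 52% of the stretch of the path in which the bonds change. The blind forecast that the transition state would be early holds: judged by how far the bond changes have come at the transition state, 38% on average (under 40% early, over 60% late), the transition state is early; the per cent of the stretch says where it lies on the way, which is another measure.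

The climb comes out as a 14.8 kcal/mol barrier at ωB97M-V/def2-TZVP//B3LYP-D3(BJ)/def2-SVP in the gas phase, in electronic energy, above the complex of the two partners. Beside it stands a 12.4 kcal/mol barrier at B3LYP-D3(BJ)/def2-SVP in the gas phase, in electronic energy, above the complex of the two partners. The blind forecast of 15.0 kcal/mol for the barrier in electronic energy above the complex of the two partners at B3LYP-D3(BJ)/def2-SVP in the gas phase lies 2.6 kcal/mol over the calculated value.

Do C5-C4 and C9-C3 change together or one after the other? C5-C4 is half changed at 57% of the stretch of the path in which the bonds change, and C9-C3 is half changed at 64% of that stretch. The blind forecast that C5-C4 would change before C9-C3 along the path has the numbers leaning in its favour: they put C5-C4 ahead, though not by enough on every measure for a firm call. On the overall shape, the forecast that the path would run in one stage holds: along the path the bonds change in one stage.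

Look again at C9-C3 and C5-C4: 99% into the stretch of the path in which the bonds change, the electronic energy at B3LYP-D3(BJ)/def2-SVP in the gas phase stands at 13.6 kcal/mol below the complex of the two partners; C9-C3 is 1.70 Å long (bond order 0.84), C5-C4 is 1.59 Å long (0.92). The path goes on beyond the point at 99% of that stretch: the energy there is still 4.9 kcal/mol above the minimum at the product end of the path. The calculation gives a -18.5 kcal/mol reaction energy at B3LYP-D3(BJ)/def2-SVP in the gas phase, in electronic energy, between the minima at the two ends of the path. On the same geometries the more reliable ωB97M-V/def2-TZVP gives this step a reaction energy of -23.8 kcal/mol.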